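Question: for the step `COc1ccccc1[C:5]#[N+:4][CH-:6][C:2](C)=[CH2:7]>>COc1ccccc1[C:5]1=[N:4][CH:6]=[C:2](C)[CH2:7]1`, which bonds change between the labelled atoms, and what barrier does the step carry? C5 bears an aryl ring with a methoxy group ortho to the point of attachment, and it is triply bonded to N4, which has a formal positive charge. N4 is joined to C6, a carbon with one hydrogen and a formal negative charge. C6 is joined to C2, which bears a methyl group and a double bond to the methylene end C7. The step drawn here, read from left to right, is a 1,5-electrocyclisation of a C-vinyl nitrile ylide. C5-C7 forms, joining the methylene end to the aryl-bearing carbon. C5-N4 goes from a triple to a double bond, C6-C2 rises to a double bond, and C2-C7 drops to a single bond. The product has a neutral five-membered ring, in which C7 is a ring methylene and the formal charges on N4 and C6 are gone. The geometries come from B3LYP-D3(BJ)/def2-SVP; the barriers, electronic energies in the gas phase, count from the reactant at its lowest located minimum. -2.5 kcal/mol: by so much this step's barrier moves from B3LYP-D3(BJ)/def2-SVP, 15.0 kcal/mol, to ωB97M-V/def2-TZVP, 12.5 kcal/mol. The 73 steps of its class computed alike show -2.7 kcal/mol in the median for that change, eight of ten between -3.4 kcal/mol and -2.1 kcal/mol: this step lies inside that span. For a next step of this class computed alike, add the class's median to its barrier at B3LYP-D3(BJ)/def2-SVP and allow 0.7 kcal/mol either way for the barrier at ωB97M-V/def2-TZVP: in the class itself that held for eight of ten or more of the steps. Left as it stands, this step's 15.0 kcal/mol at B3LYP-D3(BJ)/def2-SVP lies 2.5 kcal/mol from its barrier at ωB97M-V/def2-TZVP; adding the median gives 12.3 kcal/mol and leaves 0.2 kcal/mol: within the allowance. The 73 steps counted include this step.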